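What happens when this ring meets this vinyl selenide, and how high is the climb?

Start from what is drawn: `[cH:8]1[cH:3][n:9][n:5][cH:2][n:7]1.C[Se][CH:1]=[CH2:4]>>C[Se][C@H:1]1[C@@H:2]2[N:5]=[N:9][C@@H:3]([CH:8]=[N:7]2)[CH2:4]1`. On the left, the six-membered ring runs through C8, C3, N9, N5, C2 and N7 in that sequence. C3 carries a hydrogen and stands between C8 and N9. C2 also carries a hydrogen and stands between N5 and N7. In the other partner, C1 bears the methylselanyl group, and C4 is the methylene end of the double bond. The step drawn here, read from left to right, is a Diels-Alder reaction of an azine with an alkene. Two bonds form as drawn: C3-C4 and C2-C1. On the right, three bridges link C2 and C3: N5 and N9 joined by a double bond, N7 and C8 joined by a double bond, and C1 and C4 joined by a single bond.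

From these structures one would expect a ring with three nitrogens to be starved of electrons. The forecaster reasoned that selenium would push electron density into the double bond and make C4 the nucleophilic end. It reasoned that C4 should reach toward C3 first, while C1 should hang back and close to C2 only past the transition state. The forecaster concluded that the path should have one transition state and no intermediate. The forecaster argued that the cost to the ring should be eased by the selenium group and by the low-lying empty orbitals of the ring. It thought that a ring forced to distort and a partial transfer of charge should put the transition state centrally.

Now for the calculation, and two conventions for reading it. What follows is electronic energy at B3LYP-D3(BJ)/def2-SVP in the gas phase wherever nothing else is named, with each barrier counted from the complex of the two partners. By bond order is meant the Wiberg bond order in the IAO basis, by charge the IAO charge.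

The atoms to watch are C3 and C4, and C2 and C1. At 4% of the stretch of the path in which the bonds change the electronic energy at B3LYP-D3(BJ)/def2-SVP in the gas phase is 10.1 kcal/mol above the complex of the two partners, with C3-C4 at 2.58 Å (bond order 0.07), C2-C1 at 2.68 Å (0.05).

Where does the transition state lie? The transition state comes at 53% of the stretch of the path in which the bonds change. For the progress of the forming bonds there, the blind forecast that the transition state would be central holds: the two forming bonds have made 43% of their change in bond order at the transition state, on average: by that measure (under 40% early, over 60% late) it is central; where it lies on the way, in per cent of the stretch, is another measure.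

The climb to that transition state comes out as a barrier of 24.6 kcal/mol in electronic energy above the complex of the two partners at ωB97M-V/def2-TZVP//B3LYP-D3(BJ)/def2-SVP in the gas phase. Beside it stands a barrier of 23.2 kcal/mol in electronic energy above the complex of the two partners at B3LYP-D3(BJ)/def2-SVP in the gas phase. The blind forecast of 21.0 kcal/mol for the barrier in electronic energy above the complex of the two partners at B3LYP-D3(BJ)/def2-SVP in the gas phase lies 2.2 kcal/mol under the calculated value.

Now the sequence of the two forming bonds: the blind forecast that C3-C4 would change before C2-C1 along the path stays open: the calculation does not settle it.

Look again at C3 and C4, and at C2 and C1. At 99% of the stretch of the path in which the bonds change the electronic energy at B3LYP-D3(BJ)/def2-SVP in the gas phase is 2.1 kcal/mol below the complex of the two partners, with C3-C4 at 1.61 Å (bond order 0.92), C2-C1 at 1.72 Å (0.87).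

At 99% of that stretch the path is not yet at its end: the energy there lies 5.1 kcal/mol above the minimum at the product end of the path. The calculation finds a reaction energy in electronic energy between the minima at the two ends of the path at B3LYP-D3(BJ)/def2-SVP in the gas phase that comes to -7.2 kcal/mol.

The blind forecast that the path would run in one stage holds: the path runs in one stage. On the same geometries the more reliable ωB97M-V/def2-TZVP gives this step a reaction energy of -13.3 kcal/mol.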